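The methoxymethyl member is `COC[C:5]1=[CH:7][C@H:4](c2ccccc2)[N:9]=[N:6][CH2:1]1` and the methoxycarbonyloxy member is `COC(=O)O[C:5]1=[CH:7][C@H:4](c2ccccc2)[N:9]=[N:6][CH2:1]1`. Both are six-membered rings holding a nitrogen-nitrogen double bond, with a phenyl group on one ring carbon. With the labels, C4 bears the phenyl group and is bonded to N9, while C1 is a methylene carbon bonded to N6. C5 carries the group that varies, with a double bond to C7 and a single bond to C1. In the same step C4-N9 breaks and C1-N6 breaks, C4-C7 and C5-C1 each rise to a double bond, C7-C5 drops to a single bond, and the two nitrogens leave as dinitrogen. The one change therefore sits on C5, right next to C1. In the methoxymethyl member a saturated carbon stands between C5 and the oxygen, whereas in the methoxycarbonyloxy member an oxygen is bonded straight to C5.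

The forecaster reasoned that the oxygen on C5 would push electron density toward C1, C7 and C4 as the ring opens. It thought the carbonate carbonyl would weaken this donation but leave a real effect. The forecaster expected the methoxymethyl group to act like a plain alkyl group because a saturated carbon keeps its oxygen away from the ring. The forecaster concluded that the methoxycarbonyloxy member would have the lower barrier. It reasoned that the strong pull of dinitrogen release would keep the gap between the two members in check, and it guessed a figure for that gap.

What follows is electronic energy at ωB97M-V/def2-TZVP on geometries from B3LYP-D3(BJ)/def2-SVP in the gas phase wherever nothing else is named, with each barrier counted from the reactant at its lowest located minimum. First, the order of the two members: the blind forecast that the methoxycarbonyloxy member would have the lower barrier does not hold: the barrier in electronic energy above the reactant at its lowest located minimum at ωB97M-V/def2-TZVP//B3LYP-D3(BJ)/def2-SVP in the gas phase for the methoxymethyl member, 10.6 kcal/mol, is lower than that for the methoxycarbonyloxy member, 11.7 kcal/mol. The blind forecast of 2.0 kcal/mol for the gap by which the methoxycarbonyloxy member would lie below the other, both barriers taken in electronic energy above the reactant at its lowest located minimum at ωB97M-V/def2-TZVP//B3LYP-D3(BJ)/def2-SVP in the gas phase, came out 3.1 kcal/mol too large. In the calculation, the barrier in electronic energy above the reactant at its lowest located minimum at ωB97M-V/def2-TZVP//B3LYP-D3(BJ)/def2-SVP in the gas phase of the methoxymethyl member lies 1.1 kcal/mol below that of the methoxycarbonyloxy member.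

Now to the transition states. The charges are IAO charges and the bond orders are of Wiberg's kind, in the IAO basis, at B3LYP-D3(BJ)/def2-SVP. C5 is bonded directly to C1 in both members. The bonds to ask about are C1-N6 and then C4-N9. C4-N9 at the transition state of the methoxymethyl member, 1.89 Å, is longer than C1-N6, 1.70 Å. Turning to the methoxycarbonyloxy member, C4-N9 at the transition state of the methoxycarbonyloxy member, 1.89 Å, is longer than C1-N6, 1.71 Å. Across the reacting atoms, the two members are about the same in the C4-N9 distance, the C1-N6 distance, the charge on C4, the charge on C1, the charge on N6 and the charge on N9, all at the transition state. As for the place of the saddle point on the path, the transition state is early in both members.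

Both reactions end in a diene and dinitrogen. For that end point, the reaction energy in electronic energy between the separate, relaxed molecules of the two sides at ωB97M-V/def2-TZVP//B3LYP-D3(BJ)/def2-SVP in the gas phase for the methoxycarbonyloxy member, -38.9 kcal/mol, and that for the methoxymethyl member, -38.9 kcal/mol, are about the same. The last look goes to the barriers from the geometry step itself. The barrier in electronic energy above the reactant at its lowest located minimum at B3LYP-D3(BJ)/def2-SVP in the gas phase for the methoxycarbonyloxy member, 8.6 kcal/mol, is higher than that for the methoxymethyl member, 6.1 kcal/mol.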